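`[CH:3]#[N+:4][NH-:8].COc1ccc([C:2]#[CH:5])cc1`

Let us put the bonds on the board. Two bonds have to be made: C3-C2 forms, and N8-C5 forms. Nothing breaks outright in the drawing. The three-atom partner is `[CH:3]#[N+:4][NH-:8]`: C3 carries a hydrogen and is drawn with a triple bond to N4, N4 bears the formal positive charge, and N8, with its own hydrogen, bears the formal negative charge. The other partner is `COc1ccc([C:2]#[CH:5])cc1`, an alkyne whose inner carbon C2 sits on the benzene ring, para to the methoxy group, and whose outer carbon C5 carries the hydrogen. The product is `COc1ccc(-[c:2]2[cH:3][n:4][nH:8][cH:5]2)cc1`, in which C2, C3, N4, N8 and C5 make up a five-membered ring, with the aryl group still on C2.

So the connectivity is settled by the drawing: the carbon end of the three-atom partner goes to the aryl-bearing carbon, the nitrogen end goes to the terminal carbon. In the same step the triple bonds drawn for C3-N4 and for C2-C5 appear in the product as ring bonds.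

What is open? How high is the top of the path? Where on the way from reactants to product does the transition state lie? And how do the two new bonds stand relative to each other there? Does the path run through in one go?

We need two conventions for the walk. On energies, barriers are counted from the complex of the two partners; unless something else is named they are given in electronic energy, in the gas phase, at B3LYP-D3(BJ)/def2-SVP. On bonding, by bond order is meant the Wiberg bond order in the IAO basis.

We start from the reactant end and look at the two gaps that have to close, the one between C3 and C2 and the one between N8 and C5. In the calculation, 21% into the stretch of the path in which the bonds change, the electronic energy at B3LYP-D3(BJ)/def2-SVP in the gas phase stands at 12.2 kcal/mol above the complex of the two partners; C3-C2 is 2.33 Å long (bond order 0.23), N8-C5 is 2.39 Å long (0.22). As for where the saddle point sits, the transition state comes at 21% of the stretch of the path in which the bonds change. Judged by how far the bond changes have come, the transition state is early. Here the reacting atoms form a ring of five. For the two new bonds, at the transition state, C3-C2 and N8-C5 are about equally far along.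

The height of that top is what we write down next. The computed path has a barrier in electronic energy above the complex of the two partners at B3LYP-D3(BJ)/def2-SVP in the gas phase that comes to 12.2 kcal/mol. On the same geometries, the second method yields a barrier in electronic energy above the complex of the two partners at ωB97M-V/def2-TZVP//B3LYP-D3(BJ)/def2-SVP in the gas phase that comes to 13.6 kcal/mol.

Is there any resting place beyond the top? On that, the path runs in one stage.

Now we walk on toward the product end and keep our eyes on the same two contacts, asking again for their lengths, their bond orders, and where the energy stands. For the optimised path, 74% into the stretch of the path in which the bonds change, the electronic energy at B3LYP-D3(BJ)/def2-SVP in the gas phase stands at 45.9 kcal/mol below the complex of the two partners; C3-C2 is 1.65 Å long (bond order 1.00), N8-C5 is 1.82 Å long (0.91).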